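`[H]/N=[CH:5]\[O:1][C:2](/C=N/[H])=[N:3]/[H]`

Four atoms make up the ring in which the bonds change at the saddle point: O1, C2, N3 and C5. The starting material is `[H]/N=[CH:5]\[O:1][C:2](/C=N/[H])=[N:3]/[H]`. In it C5, a carbon that also carries an imine nitrogen and a hydrogen, hangs on O1, and O1 is joined to C2. C2 in turn is doubly bonded to N3, which bears one hydrogen. The product is `[H]/N=[CH:5]\[NH:3][C:2](/C=N/[H])=[O:1]`. Reading one drawing against the other, C5 moves from oxygen to nitrogen. C5-N3 forms. C5-O1 breaks. C2-O1 rises to a double bond, and C2-N3 drops to a single bond. The two imine groups at the outer ends of the molecule are drawn the same on both sides of the arrow. So what leaves as an ether-type oxygen ends as a carbonyl oxygen, and the imine nitrogen N3 ends as the nitrogen of an amide.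

For someone who wants to plan around this migration, two questions are open. How high is the climb to a saddle point with such a ring? And how much does the answer move when the same structures are given to another method?

A word on bookkeeping comes before any energy: barriers are counted from the minimum at the reactant end of the path; unless something else is named they are given in electronic energy, in the gas phase, at B3LYP-D3(BJ)/def2-SVP. For the climb itself the calculation gives a barrier of 35.3 kcal/mol in electronic energy above the minimum at the reactant end of the path at B3LYP-D3(BJ)/def2-SVP in the gas phase. For the return on the product side it gives a reaction energy of -21.7 kcal/mol in electronic energy between the minima at the two ends of the path at B3LYP-D3(BJ)/def2-SVP in the gas phase.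

Now the same functional with the dispersion term left off. The calculation then gives a barrier of 35.7 kcal/mol in electronic energy above the minimum at the reactant end of the path at B3LYP/def2-SVP//B3LYP-D3(BJ)/def2-SVP in the gas phase, and going from B3LYP-D3(BJ)/def2-SVP to B3LYP/def2-SVP//B3LYP-D3(BJ)/def2-SVP, in electronic energy in the gas phase, moves the barrier, counted from the minimum at the reactant end of the path, by 0.3 kcal/mol, which counts as about the same. The energy of reaction comes out as a reaction energy of -21.0 kcal/mol in electronic energy between the minima at the two ends of the path at B3LYP/def2-SVP//B3LYP-D3(BJ)/def2-SVP in the gas phase.

Next comes the other functional, with its own basis set. Here the calculation gives a barrier of 38.6 kcal/mol in electronic energy above the minimum at the reactant end of the path at M06-2X/def2-TZVP//B3LYP-D3(BJ)/def2-SVP in the gas phase. Beside it stands a reaction energy of -18.1 kcal/mol in electronic energy between the minima at the two ends of the path at M06-2X/def2-TZVP//B3LYP-D3(BJ)/def2-SVP in the gas phase. Set against the starting value, going from B3LYP-D3(BJ)/def2-SVP to M06-2X/def2-TZVP//B3LYP-D3(BJ)/def2-SVP, in electronic energy in the gas phase, raises the barrier, counted from the minimum at the reactant end of the path, by 3.3 kcal/mol.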